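`CCC[NH2+:9][BH3-:1].C[C:7](CC(F)F)=[O:6]>>CCC[NH:9][BH2:1].C[C@@H:7](CC(F)F)[OH:6]`

`C1CC1[NH2+:9][BH3-:1].C[C:7](CC(F)F)=[O:6]>>C1CC1[NH:9][BH2:1].C[C@@H:7](CC(F)F)[OH:6]`

The two reactions shown share their class: either one, taken from left to right as drawn, is a transfer of two hydrogens from an amine borane to a carbonyl group.

Both members have the same ketone on the left-hand side, in which C7 carries a methyl group and a difluoroethyl group and is double-bonded to O6, and the same alcohol on the right-hand side. Beside the ketone stands an amine borane: N9 is bonded to B1 and bears H9, B1 bears H1, and the two atoms are drawn with a positive and a negative formal charge, N9 the positive one. Beside the alcohol stands a boron-nitrogen product, in which N9 and B1 carry no formal charge. The right-hand side has two bonds that the left-hand side lacks: H1-C7 and H9-O6. Gone are H9-N9 and B1-H1. C7-O6 drops to a single bond. The one group that is changed is the substituent on N9. The propyl member has an open chain of three carbons there; the cyclopropyl member has a three-membered carbon ring. On each side this group is bonded directly to N9, an atom whose bonds change, and it is separated from B1 by N9 alone. C7 and O6 belong to the other molecule on each side, apart from the group.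

For both members the reaction energy is taken between the separate, relaxed molecules of the two sides, right-hand side less left-hand side; the four reaction energies are electronic energies, computed for the gas phase; at neither level is a structure relaxed again: reactants and products stand as optimised at B3LYP-D3(BJ)/def2-SVP; lower means further towards the negative; at 1.0 kcal/mol or less apart, two reaction energies are too close to call.

Taken at B3LYP/def2-SVP, the reaction energy is -18.8 kcal/mol in the propyl member's case and -20.3 kcal/mol in the cyclopropyl member's, so that the cyclopropyl member lies 1.5 kcal/mol lower.

For the reaction energy at B3LYP-D3(BJ)/def2-SVP the calculation returns -18.9 kcal/mol for the propyl member and -19.5 kcal/mol for the cyclopropyl member: a difference of 0.6 kcal/mol, too close to call.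

The cyclopropyl member's reaction energy less the propyl member's equals the energy of an exchange on paper, in which the cyclopropyl member's reaction runs forwards and the propyl member's backwards.

The shifts from B3LYP/def2-SVP to B3LYP-D3(BJ)/def2-SVP are -0.1 kcal/mol (the propyl member) and +0.8 kcal/mol (the cyclopropyl member); that takes the difference from -1.5 kcal/mol to -0.6 kcal/mol: a change of 0.9 kcal/mol.

Within the class (275 counted pairs from 255 reactions), by size, reaction energies shift by 0.5 kcal/mol in the median and differences change by 0.3 kcal/mol; eight in ten differences change by no more than 0.6 kcal/mol; 204 pairs can be ranked at B3LYP/def2-SVP, and at B3LYP-D3(BJ)/def2-SVP the ranking is unchanged in 189, reversed in none and lost, as too close, in 15; this pair is one of the pairs counted for the class.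

If a pair is a new one of this class, take the difference at B3LYP-D3(BJ)/def2-SVP to be its value at B3LYP/def2-SVP: within 0.6 kcal/mol of that value eight times out of ten; the ranking is kept in 189 of 204 ranked pairs; single reaction energies are shifted more, but less than twice as much: 0.5 kcal/mol against 0.3 kcal/mol in the median; the counts compare one setting with the other and give no verdict on either level.

In this pair the difference changes by 0.9 kcal/mol, outside the rule's 0.6 kcal/mol; the cyclopropyl member lies lower at B3LYP/def2-SVP, while at B3LYP-D3(BJ)/def2-SVP no lower member can be named.

How often such an estimate holds was counted on some computed cases of the class; for further cases it may hold less often.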